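`[CH2:1]=[N+:2]=[N-:7].c1cc(C[C:4]#[CH:8])co1>>c1cc(C[C:4]2=[CH:8][N:7]=[N:2][CH2:1]2)co1`

`C[CH:1]=[N+:2]=[N-:7].c1cc(C[C:4]#[CH:8])co1>>C[C@@H:1]1[N:2]=[N:7][CH:8]=[C:4]1Cc1ccoc1`

Taken from left to right as drawn, the one reaction is a 1,3-dipolar cycloaddition of a diazo compound to an alkyne and so is the other.

Both the hydrogen member and the methyl member have the same alkyne on the left-hand side: C4 and C8 are joined by a triple bond, C8 bears a hydrogen atom, and C4 bears a methylene link to a furan ring. The diazo partner on that side is a chain of three atoms, C1, N2 and N7, with a formal positive charge on N2 and a formal negative charge on N7. The right-hand side of each reaction is one neutral molecule, with C1, N2, N7, C8 and C4 in a ring of five atoms. Two bonds form, in both reactions alike: C1-C4 and N7-C8. C1-N2 drops to a single bond, and C4-C8, triple on the left-hand side, is a double bond on the right-hand side. No pair of bonded atoms comes apart. The one changed group is on C1. In the hydrogen member C1 bears two hydrogen atoms on each side; in the methyl member a methyl group takes the place of one of them, again on each side. That methyl group sits directly on an atom whose bonds change: on the left-hand side at the end of the diazo chain, on the right-hand side at the ring carbon bonded to N2 and C4.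

Reaction energies are ranked with their signs, the more negative being the lower, and not ranked at 1.0 kcal/mol or less apart; reactants and products keep their gas-phase structures, and the solvent model is applied to these in a single-point calculation; the four reaction energies are electronic energies, computed at B3LYP-D3(BJ)/def2-SVP; a reaction energy is, for both members, the difference between the separate, relaxed molecules of the two sides, left-hand side subtracted from right-hand side. The hydrogen member has a reaction energy of -55.7 kcal/mol in the gas phase, the methyl member one of -57.7 kcal/mol; the two differ by 2.0 kcal/mol, with the methyl member the lower. In a conductor-like polarizable continuum model of toluene, -56.4 kcal/mol is computed as the reaction energy of the hydrogen member, -58.3 kcal/mol as that of the methyl member; the methyl member's reaction energy is the lower of the two, by 1.9 kcal/mol. On paper, the methyl member's reaction forwards and the hydrogen member's backwards add up to an exchange, whose energy is the methyl member's reaction energy less the hydrogen member's. The shifts from the gas phase to the conductor-like model of toluene are -0.7 kcal/mol (the hydrogen member) and -0.6 kcal/mol (the methyl member); that takes the difference from -2.0 kcal/mol to -1.9 kcal/mol: a change of 0.1 kcal/mol. From 315 reactions of this class 329 pairs were formed and counted: a pair's difference changes by a median of 0.3 kcal/mol, against 0.5 kcal/mol for a reaction energy alone, both as sizes; in eight pairs out of ten the change is 0.8 kcal/mol or less; a lower member can be named in the gas phase in 261 pairs: in the conductor-like model of toluene the same member is lower in 241, the other in none, and the call is too close in 20; this pair is part of that count. If the pair is a new one of this class, carry the difference in the gas phase over unchanged; eight times out of ten the difference in the conductor-like model of toluene lies within 0.8 kcal/mol of that; the lower member stays the lower in 241 of 261 pairs that can be ranked; one reaction energy alone shifts by 0.5 kcal/mol in the median, more than the 0.3 kcal/mol of a difference but short of double; whether the continuum model is right in itself, these counts do not say. The rule, applied to this pair, misses by 0.1 kcal/mol, within the 0.8 kcal/mol allowed; the methyl member stays the lower member, in the gas phase and in the conductor-like model of toluene.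

How often such an estimate holds was counted on some computed cases of the class; for further cases it may hold less often.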